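`[c:4]1(-[c:5]2[cH:7]ccc[c:3]2[O:2]CCn2ccnc2)[c:1]2c([nH]c[cH:6]2)nc[cH:9]1`

A benzene ring bearing an ether chain, and a pyrrole ring fused to a pyridine ring, sit on either side of the bond C4-C5 in `[c:4]1(-[c:5]2[cH:7]ccc[c:3]2[O:2]CCn2ccnc2)[c:1]2c([nH]c[cH:6]2)nc[cH:9]1`. C4 belongs to the pyridine ring and C5 to the benzene ring. No bond forms or breaks: this is a biaryl-type turn through the plane. Next to the axis, C1 belongs to a fused ring, C9 bears a hydrogen, C3 bears an ether oxygen and C7 bears a hydrogen. Behind the energies and geometries stands OrbMol v2 (a neural network potential). From O2 the chain runs through two methylene carbons to a nitrogen of an imidazole ring, and this ring stays away from the axis. The pyrrole ring carries H6 on the carbon bonded to C1, H9 sits on C9, and H7 sits on C7. Going through the plane brings C1 past C7 and C9 past C3.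

The drawing gives the connections and leaves the geometry open. How far do the two rings stand from one plane at each point? Which atoms come nearest each other on each edge during the passage? Does the axis bond stretch? What does the passage cost, and does either end lie below the other?

At the top of the barrier the angle between the two ring planes comes to 0°; it is about 55° in the starting form and about 55° in the final form. At the top of the barrier the dihedral angle C1-C4-C5-C3 comes to 180°. The two edges can now be read in turn. On the edge where C1 faces C7, the closest contact at the top of the barrier is H6···H7 at 1.73 Å. Where C9 passes C3, H9···O2 closes to 1.99 Å at the top of the barrier. Next come the axis and the angle at C5. C4-C5 runs from 1.48 Å in the starting form to 1.50 Å at the top of the barrier and to 1.48 Å in the final form. The angle C4-C5-C7 is 120° in the starting form, 119° at the top of the barrier and 120° in the final form.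

The potential stands in for ωB97M-V in def2-TZVPD. The energies follow, first for the passage and then for the two ends. Gas-phase electronic energy is meant, counted from the starting minimum, unless said otherwise. The turn requires a climb of 8.6 kcal/mol in electronic energy to the saddle point, and it carries a free energy barrier of 9.5 kcal/mol at 298 K (low modes treated after Grimme). The path was followed from a single initial conformer. End minus start is 0.0 kcal/mol in electronic energy, too little to call one the lower. In free energy at 298 K the end lies at -0.2 kcal/mol against the start. A second flat form, C1 beside C3, was left out.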